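`N=[C:7]=[N+:1]=[CH-:4].C=[CH2:2]`

Making C4-H2 and C7-C2 and breaking C2-H2 is the work of the step `N=[C:7]=[N+:1]=[CH-:4].C=[CH2:2]>>[H]/N=[C:7](\[N:1]=[CH2:4])[CH:2]=C`: how high is its barrier by two kinds of calculation, and where does that barrier stand among the steps of its class? The class of this step gathers steps that start from two molecules, drawn from a public data set and recomputed alike, in each of which, as here, a carbon-carbon bond forms, a carbon-hydrogen bond forms, a carbon-hydrogen bond breaks and a carbon-nitrogen double bond becomes a single bond. The sorting looks at the changing bonds and at which of them share an atom, at nothing beyond in the molecules; the members hold up to 9 non-hydrogen atoms. One molecule, `N=[C:7]=[N+:1]=[CH-:4]`, is an open chain of four heavy atoms joined by three double bonds: a terminal nitrogen carrying one hydrogen, then C7, then N1 with a formal positive charge, then C4 with a formal negative charge and one hydrogen. The other molecule, `C=[CH2:2]`, is ethene, in which C2 carries H2 and one further hydrogen and is double-bonded to a methylene end. The hydrogen H2 passes from C2 to C4: C2-H2 breaks and C4-H2 forms. In the same step C2 attaches to C7 through the new bond C7-C2, and C7-N1 drops to a single bond. The chain is thus reached at two atoms, with N1 lying between them. In the product C4 bears two hydrogens and is a methylene end on N1, and both formal charges are gone. C7 now bears a vinyl group through C2, which keeps one hydrogen. On geometries from B3LYP-D3(BJ)/def2-SVP throughout: electronic energies in the gas phase, with barriers from the separated molecules. Between B3LYP-D3(BJ)/def2-SVP and ωB97M-V/def2-TZVP this step's barrier moves by +5.0 kcal/mol: from 8.5 kcal/mol to 13.5 kcal/mol. The class's own record, 54 steps computed alike: a median move of +3.3 kcal/mol, eight of ten from +0.2 kcal/mol to +5.4 kcal/mol: this step lies inside that span. For a next step computed alike expect the barrier at ωB97M-V/def2-TZVP within 3.1 kcal/mol of its barrier at B3LYP-D3(BJ)/def2-SVP plus the class's median: it held in eight of ten or more of these steps. With nothing added this step's barriers at B3LYP-D3(BJ)/def2-SVP and at ωB97M-V/def2-TZVP lie 5.0 kcal/mol apart; once the median is added the distance is 1.7 kcal/mol (the sum: 11.8 kcal/mol): within the allowance. This step is itself among the 54 steps counted.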